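Which ring of atoms carries the bond changes in the step `CC(C)C[CH2:8][S:3][S@:1](C)=[O:4]>>CC(C)C[CH:8]=[S:3].C[S:1][OH:4]`, and what stands on each side of it?

The ring has five atoms: C8, S3, S1, O4 and H8. The step drawn here, read from left to right, is a syn elimination of a thiosulfinate over five centres, giving a thiocarbonyl compound and a sulfenic acid.

The left side holds one molecule, the thiosulfinate `CC(C)C[CH2:8][S:3][S@:1](C)=[O:4]`. In it, S3 is joined to C8 of the carbon chain and to S1, and O4 is double-bonded to S1. The right side holds two molecules, the thiocarbonyl compound `CC(C)CC=S` and the sulfenic acid `CSO`.

New on the product side is the H8-O4 bond, and O4 is the hydroxyl oxygen of the acid. The C8-H8 and S3-S1 bonds are gone. C8-S3 rises to a double bond, and S1-O4 drops to a single bond.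

C8 bears an isobutyl group and a second hydrogen beside H8. S1 bears a methyl group and is a stereocentre in the reactant, drawn with one configuration. On the product side, S1 has two neighbours and is no stereocentre.

The class is one in which one molecule becomes two; the level is B3LYP-D3(BJ)/def2-SVP in the gas phase, for geometries and harmonic frequencies too; each reaction energy is the difference between the separate, relaxed molecules of the two sides: what the product side has, less what the reactant side has; 298.15 K, every species an ideal gas at 1 atm. In electronic energy the reaction energy is 17.2 kcal/mol, in free energy 1.2 kcal/mol: this step's correction comes to -16.0 kcal/mol. By itself the entropy term is -14.0 kcal/mol: each of the two products has translation and rotation of its own, where the one reactant had a single share; the remaining -2.0 kcal/mol of the correction comes from zero-point energy and thermal enthalpy. Over 8,144 computed steps of every class in which one molecule becomes two (up to 24 non-hydrogen atoms), the middle one of the corrections is -15.1 kcal/mol; four in five stay between -17.1 kcal/mol and -13.3 kcal/mol; without a class to go by, the estimate is the electronic reaction energy less 15.1 kcal/mol, give or take 2.0 kcal/mol. That margin comes from the steps counted, most of which lose a small molecule, and does not hold for every class: many steps that split a molecule take off about 18 kcal/mol. Narrowed to this class (83 counted steps) the median correction is -14.2 kcal/mol and four in five fall between -15.4 kcal/mol and -13.5 kcal/mol; this step's own correction lies under that range. With the class known, take 14.2 kcal/mol off a further step's electronic reaction energy to get the one in free energy, with a margin of 1.2 kcal/mol, that range's farthest reach from its median; what the margin covers is the correction's spread, not the error of a reaction energy. On this step, by the count of molecules alone, 17.2 kcal/mol less 15.1 kcal/mol gives 2.1 kcal/mol, 0.9 kcal/mol from the computed 1.2 kcal/mol: inside the count's margin of 2.0 kcal/mol. Worked with the class's median, 17.2 kcal/mol less 14.2 kcal/mol comes to 3.0 kcal/mol, 1.8 kcal/mol from the computed 1.2 kcal/mol, outside the class's margin of 1.2 kcal/mol; of the two the rule by the count of molecules lands nearer.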